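Which bonds have to be made and which broken in `[F:1][C:6][F:7].CC(C)(C1CCC1)[C:3]#[CH:4]>>CC(C)(C1CCC1)[C:3]1=[CH:4][C@@:6]1([F:1])[F:7]`? Two bonds form, C6-C4 and C6-C3. No bond is drawn as breaking: every atom keeps the neighbours it had in the reactants. The link between C4 and C3 stays in place, and C4-C3 is drawn triple on the left of the arrow and double on the right.

What are the two molecules? The first, `[F:1][C:6][F:7]`, is difluorocarbene: the carbon C6 carries F1 and F7, with no other atom attached and no formal charge drawn. The second, `[CH:4]#[C:3]C(C)(C)C1CCC1`, is a terminal alkyne, its triple bond running between C3 and C4.

What do they make? In `CC(C)([C:3]1=[CH:4][C:6]1([F:1])[F:7])C1CCC1`, C6 is joined to C3 and to C4, and C3 and C4 are joined to each other, so a ring closes. That new ring has three atoms, and the double bond lies inside it. The product is a cyclopropene with two fluorines on its saturated ring carbon.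

As drawn, from left to right, this step is an addition of a singlet carbene to an alkyne (a cyclopropene forms).

What stands on each reacting atom? C6 holds F1 and F7 on both sides of the arrow, and these two atoms are alike as drawn. It has two neighbours in the carbene and four in the product. C4 bears one hydrogen, and that hydrogen stays on C4 in the product. C3 bears no hydrogen. Its substituent is a carbon that carries two methyl groups and a cyclobutyl group, and this carbon has no hydrogen of its own.

What stands next to the reacting atoms? That carbon is the one neighbour of the alkyne outside the triple bond, apart from the hydrogen on C4. The cyclobutyl ring has four carbons, is joined through one of them, and lies one atom further out from C3. It takes no part in the bond changes as drawn.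

Do the two ends of the alkyne look alike? They do not: C4 holds a hydrogen and C3 holds a carbon substituent, so the new bonds C6-C4 and C6-C3 end on two differently substituted carbons. The side chain itself is drawn the same on both sides of the arrow.

How far a bond has come means the share that it has made of its change in Wiberg bond order between the path's two ends; energies are electronic, at B3LYP-D3(BJ)/def2-SVP, in the gas phase, counted from the complex of the two partners.

The barrier comes to 9.8 kcal/mol, the reaction energy to -52.5 kcal/mol.

The saddle point in numbers: C6-C4 2.47 Å (bond order 0.36) and C6-C3 1.94 Å (bond order 0.42).

38%: so far, on the mean, the two forming bonds have come at the saddle point; over 207 steps of the class, computed alike, the median is 27%, and the middle eight tenths run from 20% to 36%: this step lies over the upper end of that span.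

Cut in two at their median reaction energy, -55.8 kcal/mol, these steps part so: the more downhill half has its saddle points at a median of 25%, the other half at 32%: in this class the bonds have come less far at the saddle points of the more downhill steps; this step is of the less downhill half.

Three classes computed alike, in the order of their median reaction energies, each with that median and with the median of how far the bonds have come at its saddle points: this step's own class, 207 steps: -55.8 kcal/mol, 27%; 61 steps of the kind a 1,3-dipolar cycloaddition of a diazo compound to a nitrile: -9.4 kcal/mol, 33%; 220 steps of the kind an ester pyrolysis (syn elimination of an acid from a carboxylic or carbonic ester): +8.8 kcal/mol, 53%.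

In this step's class the bonds have come within 9 points of the class's median in eight of ten or more of the steps: so much to allow for on a next step of the class; less far the more downhill that next step is.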